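What did the forecaster have in hand, and what was withheld? It had the two drawn structures, `C=[C:2]=[CH:1]/[C:7](C)=[N:9]/C` and `C=[C:2]1[N:9](C)[C:7](C)=[CH:1]1`, the bonds that change, and the kind of calculation to be done. It had no energy, no distance and no bond order.

What can anyone read off the drawings? C1 is joined to C2 on one side and to C7 on the other, and C7 is joined to N9. The bond N9-C2 forms, so a ring of four atoms closes: C2, N9, C7 and C1. C2 keeps its double bond to the outer methylene carbon. In the drawings C1-C2 drops to a single bond, C7-C1 rises to a double bond, and C7-N9 drops to a single bond. C7 and N9 each carry a methyl group.

How would one get from there to a barrier? The forecaster pictured a thermal ring closure of four electrons, in which the chain would have to twist before N9 could reach C2. It reasoned that such twisting, and the cost of building so small a ring, should make the climb a hard one. It thought that giving up the allene and a shift of electron density from N9 toward C2 would take something off that climb. How long would the new bond be at the top? The forecaster expected the ends of the chain to have rotated a good way, with the new bond about midway in its development. Where on the path would the saddle point lie? The forecaster judged that reactant and product should be close in energy, and it inferred that the saddle point should therefore lie in the middle of the path.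

What has to be known first is whether there is a single event at all. The calculation finds that the path runs in one stage, and the saddle point has a single imaginary frequency of 532i cm-1. How close has N9 come to C2 there? The calculation gives an N9-C2 distance of 2.01 Å at the transition state, against an N9-C2 distance of 1.46 Å at the product end of the path. A distance alone does not say how much bonding there is, and a convention is needed: by bond order is meant the Wiberg bond order in the IAO basis, by charge the IAO charge, at B3LYP-D3(BJ)/def2-SVP. The calculation gives an N9-C2 bond order of 0.50 at the transition state, and N9-C2 has covered 46% of the way to its product bond order. The other three ring bonds show a C1-C2 bond order of 1.46, a C7-C1 bond order of 1.29 and a C7-N9 bond order of 1.49. Does charge move between the two ends? For N9 the calculation gives -0.29 e on N9 at the reactant end of the path and -0.26 e on N9 at the transition state. For C2 it gives 0.08 e on C2 at the reactant end of the path and 0.16 e on C2 at the transition state. C2 thus becomes more positive, so by these charges the forecast of a shift of electron density toward C2 does not hold.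

Now the energies, and again a convention comes beforehand: unless something else is named, an energy here is an electronic energy at ωB97M-V/def2-TZVP on geometries from B3LYP-D3(BJ)/def2-SVP in the gas phase, and a barrier is counted from the minimum at the reactant end of the path. How do the two ends of the path compare? The calculation gives a reaction energy of 0.2 kcal/mol in electronic energy between the minima at the two ends of the path at ωB97M-V/def2-TZVP//B3LYP-D3(BJ)/def2-SVP in the gas phase. How high is the top? The calculation gives a barrier of 32.0 kcal/mol in electronic energy above the minimum at the reactant end of the path at ωB97M-V/def2-TZVP//B3LYP-D3(BJ)/def2-SVP in the gas phase.

That leaves the guesses, taken one at a time. On the length of the new bond: the blind forecast of 2.05 Å for N9-C2 at the transition state came out 0.04 Å too long, which counts as a hit. On the place of the saddle point: the blind forecast that the transition state would be central holds: the saddle point is central. On the height of the climb: the blind forecast of 31.0 kcal/mol for the barrier in electronic energy above the minimum at the reactant end of the path at ωB97M-V/def2-TZVP//B3LYP-D3(BJ)/def2-SVP in the gas phase came out 1.0 kcal/mol too low, which counts as a hit.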